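One group is the whole difference between the two four-membered rings. The trimethylsilyl member, `C[Si](C)(C)[C@H:6]1[C:1](=O)[CH:5]=[C:2]1C(F)(F)F`, carries a trimethylsilyl group on C6; the 4-pyridyl member, `O=[C:1]1[CH:5]=[C:2](C(F)(F)F)[C@H:6]1c1ccncc1`, carries a 4-pyridyl group on the same carbon. The rest is shared: the ketone carbon C1, the ring double bond C5-C2, and the trifluoromethyl group on C2.

What does the step do to these atoms? With labels, for the trimethylsilyl member, it is `C[Si](C)(C)[C@H:6]1[C:1](=O)[CH:5]=[C:2]1C(F)(F)F>>C[Si](C)(C)/[CH:6]=[C:2](/C(F)(F)F)[CH:5]=[C:1]=O`. The ring opens as C1-C6 breaks. C1-C5 rises to a double bond, C2-C6 rises to a double bond, and C5-C2 drops to a single bond. The varied group stands directly on C6, one end of the bond that breaks.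

Three things are open. How high is the barrier in each member? What happens at the transition state, around C1-C6 and on C6? And where does each step end?

Start with the barrier. Throughout, energies are given in electronic energy at ωB97M-V/def2-TZVP//B3LYP-D3(BJ)/def2-SVP in the gas phase, unless something else is named, and a barrier is counted from the minimum at the reactant end of the path. In the calculation, from the trimethylsilyl member to the 4-pyridyl member the barrier in electronic energy above the minimum at the reactant end of the path at ωB97M-V/def2-TZVP//B3LYP-D3(BJ)/def2-SVP in the gas phase goes up by 2.8 kcal/mol, from 24.9 kcal/mol to 27.7 kcal/mol.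

Now the transition states. From here on, the bond orders are of Wiberg's kind, in the IAO basis and the charges are IAO charges, at B3LYP-D3(BJ)/def2-SVP. The transition state is central in both members. The bond to ask about is C1-C6, the one that breaks at the carbon bearing the group, and beside it the charge on C1, its other end. The two members are about the same in the C1-C6 distance and the charge on C1, all at the transition state.

Then to C6 itself, the carbon that holds the varied group. How much charge sits there? The charge on C6 at the transition state of the trimethylsilyl member, -0.50 e, is more negative than that at the transition state of the 4-pyridyl member, -0.22 e.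

Where does the ring opening end? The products are open chains, `C[Si](C)(C)/[CH:6]=[C:2](\[CH:5]=[C:1]=O)C(F)(F)F` and `O=[C:1]=[CH:5]/[C:2](=[CH:6]\c1ccncc1)C(F)(F)F`, with C1-C5 and C2-C6 drawn double. The reaction energy in electronic energy between the minima at the two ends of the path at ωB97M-V/def2-TZVP//B3LYP-D3(BJ)/def2-SVP in the gas phase for the trimethylsilyl member, -1.5 kcal/mol, is higher than that for the 4-pyridyl member, -5.2 kcal/mol.

The method that supplied the geometries gives barriers of its own. The trimethylsilyl member has a barrier for the trimethylsilyl member of 22.8 kcal/mol in electronic energy above the minimum at the reactant end of the path at B3LYP-D3(BJ)/def2-SVP in the gas phase. The 4-pyridyl member has a barrier for the 4-pyridyl member of 24.2 kcal/mol in electronic energy above the minimum at the reactant end of the path at B3LYP-D3(BJ)/def2-SVP in the gas phase.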